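The groups at the reacting atoms can be read straight off the drawing: `O=c1o[cH:1][cH:5][cH:6][cH:7]1.CN(C)C(=O)[CH:3]=[CH2:2]>>CN(C)C(=O)[C@H:3]1[C@H:1]2OC(=O)[C@H:7]([CH:6]=[CH:5]2)[CH2:2]1`. As drawn, from left to right, this step is a Diels-Alder reaction of a 2-pyrone with an alkene. On the pyrone, C1 carries the ring oxygen and C7 carries the carbonyl carbon of the ring ester, while C5 and C6 lie between them and each holds one hydrogen. On the alkene, C3 carries the dimethylamide group, bound through its carbonyl carbon, and one hydrogen; C2 is a methylene end with two hydrogens. The pyrone is a six-membered ring of five carbons and one oxygen. The product `CN(C)C(=O)[C@@H:3]1[CH2:2][C@H:7]2[CH:6]=[CH:5][C@@H:1]1OC2=O` is one bridged bicyclic lactone that holds every heavy atom of both reactants. Two bonds form, C7-C2 and C1-C3, and no bond breaks. C2-C3 drops to a single bond. C5-C1 drops to a single bond, C7-C6 drops to a single bond, and C6-C5 rises to a double bond. C1 and C7 are the bridgeheads, joined by three bridges: the ring oxygen with the carbonyl carbon, C5 with C6, and C3 with C2. The product is drawn with a defined configuration at C1, C3 and C7, and the dimethylamide group stands on C3.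

The geometries come from B3LYP-D3(BJ)/def2-SVP and stay the same at both levels; all energies are electronic energies in the gas phase; each reaction energy is taken between the separate, relaxed molecules of the two sides. The reaction energy of this step is -25.5 kcal/mol at B3LYP-D3(BJ)/def2-SVP, -18.4 kcal/mol at B3LYP-D3(BJ)/def2-TZVP: a shift of +7.1 kcal/mol. For this class (317 counted steps), the shift has a median of +7.0 kcal/mol, eight of ten from +6.2 kcal/mol to +8.4 kcal/mol; this step is among those counted and lies inside that span. With a further step of this class in hand, add 7.0 kcal/mol to its reaction energy at B3LYP-D3(BJ)/def2-SVP to estimate the one at B3LYP-D3(BJ)/def2-TZVP, usually to within 1.4 kcal/mol, as far as that span reaches from the median; such a margin covers the move from one level to the other and says nothing of the error left at the second. On this step: -25.5 kcal/mol plus 7.0 kcal/mol gives -18.5 kcal/mol, where B3LYP-D3(BJ)/def2-TZVP gives -18.4 kcal/mol, a gap of 0.1 kcal/mol, inside the margin.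

How often such an estimate holds was counted on some computed cases of the class; for further cases it may hold less often.

With the geometries unchanged, a better level, ωB97M-V/def2-TZVP, gives this step a reaction energy of -30.0 kcal/mol.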